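The azide `[N-:9]=[N+:2]=[N:1]c1ccc(F)cc1` carries a para-fluorophenyl ring on N1, with N2 in the middle of the chain and N9 at its terminal position. The alkyne `[CH:6]#[C:8]Cc1ncco1` has a hydrogen on its terminal carbon C6, while C8 bears a methylene group that leads to an oxazole ring. The reaction as drawn is `Fc1ccc([N:1]=[N+:2]=[N-:9])cc1.c1coc(C[C:8]#[CH:6])n1>>Fc1ccc(-[n:1]2[n:2][n:9][cH:6][c:8]2Cc2ncco2)cc1`. In the product, N1 is bonded to C8 and N9 to C6, so a ring closes through N1, N2, N9, C6 and C8. The fluorophenyl ring and the methylene link stand on neighbouring atoms of that ring. The step drawn here, read from left to right, is a 1,3-dipolar cycloaddition of an azide to an alkyne.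

The saddle point of this step and the minima on both sides were optimised at B3LYP-D3(BJ)/def2-SVP for the gas phase. Every other level discussed here is a single point on those structures. How high is the barrier at the geometry's own level, and what do the other levels give for this saddle point? How far does each of them stand from the geometry's own value? Unless the sentence names something else, read every energy as electronic energy at B3LYP-D3(BJ)/def2-SVP in the gas phase and every barrier as measured from the separated molecules. With the saddle point and the minima on both sides kept as optimised at B3LYP-D3(BJ)/def2-SVP, the barrier in electronic energy above the separated molecules in the gas phase comes to 10.4 kcal/mol at B3LYP-D3(BJ)/def2-SVP, 18.1 kcal/mol at B3LYP/def2-SVP, 8.8 kcal/mol at B3LYP-D3(BJ)/6-31G(d), 15.1 kcal/mol at M06-2X/6-31G(d), 10.5 kcal/mol at PBE0-D3(BJ)/def2-SVP and 14.3 kcal/mol at PBE0-D3(BJ)/def2-TZVP.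

What separates the two sides of the drawn equation? The geometry's own level gives a -74.0 kcal/mol reaction energy in electronic energy between the separate, relaxed molecules of the two sides at B3LYP-D3(BJ)/def2-SVP in the gas phase. Next come a -66.0 kcal/mol reaction energy in electronic energy between the separate, relaxed molecules of the two sides at B3LYP/def2-SVP//B3LYP-D3(BJ)/def2-SVP in the gas phase and a -76.1 kcal/mol reaction energy in electronic energy between the separate, relaxed molecules of the two sides at B3LYP-D3(BJ)/6-31G(d)//B3LYP-D3(BJ)/def2-SVP in the gas phase. The series goes on with a -78.6 kcal/mol reaction energy in electronic energy between the separate, relaxed molecules of the two sides at M06-2X/6-31G(d)//B3LYP-D3(BJ)/def2-SVP in the gas phase and a -82.9 kcal/mol reaction energy in electronic energy between the separate, relaxed molecules of the two sides at PBE0-D3(BJ)/def2-SVP//B3LYP-D3(BJ)/def2-SVP in the gas phase. It closes with a -76.2 kcal/mol reaction energy in electronic energy between the separate, relaxed molecules of the two sides at PBE0-D3(BJ)/def2-TZVP//B3LYP-D3(BJ)/def2-SVP in the gas phase.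

Now the differences in the barrier, taken level by level in the same order. The first level to set beside the geometry's own shares its basis set. Set against B3LYP-D3(BJ)/def2-SVP, B3LYP/def2-SVP//B3LYP-D3(BJ)/def2-SVP raises the barrier, counted from the separated molecules, by 7.7 kcal/mol; both barriers are in electronic energy in the gas phase. The second carries another basis set. Set against B3LYP-D3(BJ)/def2-SVP, B3LYP-D3(BJ)/6-31G(d)//B3LYP-D3(BJ)/def2-SVP lowers the barrier, counted from the separated molecules, by 1.6 kcal/mol; both barriers are in electronic energy in the gas phase. The third has another functional on that same basis set. Set against B3LYP-D3(BJ)/def2-SVP, M06-2X/6-31G(d)//B3LYP-D3(BJ)/def2-SVP raises the barrier, counted from the separated molecules, by 4.7 kcal/mol; both barriers are in electronic energy in the gas phase. The last two share a functional and differ in basis set. Set against B3LYP-D3(BJ)/def2-SVP, PBE0-D3(BJ)/def2-SVP//B3LYP-D3(BJ)/def2-SVP moves the barrier, counted from the separated molecules, by 0.1 kcal/mol: the two values count as about the same; both barriers are in electronic energy in the gas phase. Set against B3LYP-D3(BJ)/def2-SVP, PBE0-D3(BJ)/def2-TZVP//B3LYP-D3(BJ)/def2-SVP raises the barrier, counted from the separated molecules, by 3.9 kcal/mol; both barriers are in electronic energy in the gas phase.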